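Read as drawn, the pyrone `O=c1o[cH:7][c:1](-c2ccccc2)[cH:3][cH:8]1` brings four labelled ring carbons to the reaction. C7 is bonded to the ring oxygen, C1 carries the phenyl group, C3 bears only hydrogen, and C8 is bonded to the carbonyl carbon of the lactone. The alkyne partner is `C[C:4]#[CH:6]` in the methyl member and `FC(F)(F)[C:4]#[CH:6]` in the trifluoromethyl member. Its terminal carbon C6 bears hydrogen, and the one group that differs stands on C4. The pyrone is the same in the two reactions. The methyl member runs as `O=c1o[cH:7][c:1](-c2ccccc2)[cH:3][cH:8]1.C[C:4]#[CH:6]>>C[C:4]1=[CH:6][C@@H:7]2OC(=O)[C@H:8]1[CH:3]=[C:1]2c1ccccc1`, and the trifluoromethyl member joins the same labelled atoms. In both, C8-C4 and C7-C6 form, and the ring oxygen and the carbonyl carbon then bridge C7 and C8. The varied group stands directly on a reacting atom, one that gains a new bond.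

The forecaster reasoned that the pyrone could react in either electronic sense. It argued that a donating aryl group on the ring would make an electron-poor partner the best one. It judged the methyl alkyne to be a rather inert partner with weak frontier interactions on either side. The forecaster expected the trifluoromethyl group to withdraw electron density from the triple bond and to pull the vacant orbital of the alkyne well down. It expected C6 to become electrophilic toward C7 next to the ring oxygen. The forecaster concluded that the trifluoromethyl member would have the lower barrier by a definite margin.

What follows is electronic energy at ωB97M-V/def2-TZVP on geometries from B3LYP-D3(BJ)/def2-SVP in the gas phase wherever nothing else is named, with each barrier counted from the separated molecules. As to direction, the blind forecast that the trifluoromethyl member would have the lower barrier holds: the barrier in electronic energy above the separated molecules at ωB97M-V/def2-TZVP//B3LYP-D3(BJ)/def2-SVP in the gas phase for the trifluoromethyl member, 19.4 kcal/mol, is lower than that for the methyl member, 22.0 kcal/mol. The blind forecast of 4.0 kcal/mol for the gap by which the trifluoromethyl member would lie below the other, both barriers taken in electronic energy above the separated molecules at ωB97M-V/def2-TZVP//B3LYP-D3(BJ)/def2-SVP in the gas phase, came out 1.4 kcal/mol too large, which counts as a hit. Stated as one difference, the barrier in electronic energy above the separated molecules at ωB97M-V/def2-TZVP//B3LYP-D3(BJ)/def2-SVP in the gas phase of the methyl member lies 2.6 kcal/mol above that of the trifluoromethyl member.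

What differs at the transition state? The varied group stands on C4, and the bond to ask about is C8-C4. C8-C4 at the transition state of the methyl member, 2.44 Å, is longer than that bond at the transition state of the trifluoromethyl member, 2.32 Å. The other forming bond lies at the other end of the alkyne, at C6 and the carbon beside the ring oxygen. C7-C6 at the transition state of the trifluoromethyl member, 2.19 Å, is longer than that bond at the transition state of the methyl member, 2.05 Å. Each member can also be read on its own. For the methyl member, C7-C6 at the transition state of the methyl member, 2.05 Å, is shorter than C8-C4, 2.44 Å. For the trifluoromethyl member, C7-C6 at the transition state of the trifluoromethyl member, 2.19 Å, is shorter than C8-C4, 2.32 Å.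

How far the two bonds have come needs a measure of bonding. Bond orders are Wiberg bond orders in the IAO basis, at B3LYP-D3(BJ)/def2-SVP. On that measure, the mean share of their change in bond order that the two forming bonds have made at the transition state of the trifluoromethyl member, 31%, and that at the transition state of the methyl member, 34%, are about the same. For the individual bonds of the methyl member, at the transition state of the methyl member, C8-C4 is less advanced than C7-C6. How evenly the two bonds change is given by the synchronicity: the synchronicity at the transition state of the trifluoromethyl member, 0.89, is larger than that at the transition state of the methyl member, 0.74. Along the path, the transition state is early in both members. The step ends in the bridged products, and here the reaction energy in electronic energy between the separate, relaxed molecules of the two sides at ωB97M-V/def2-TZVP//B3LYP-D3(BJ)/def2-SVP in the gas phase for the methyl member, -40.5 kcal/mol, is higher than that for the trifluoromethyl member, -47.9 kcal/mol.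

Does the C8-C4 distance at the transition state go along with the barrier here?

In this pair the lower barrier in electronic energy above the separated molecules at ωB97M-V/def2-TZVP//B3LYP-D3(BJ)/def2-SVP in the gas phase goes with the shorter C8-C4 distance at the transition state.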